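Take this reaction as drawn and look at which groups sit on or next to its reacting atoms: `CC(C)/[CH:8]=[S+:3]/[O-:4].c1ccc(C[C:5]#[CH:2])nc1>>CC(C)[C@H:8]1[S:3][O:4][CH:2]=[C:5]1Cc1ccccn1`. The step drawn here, read from left to right, is a 1,3-dipolar cycloaddition of a sulfine (a thiocarbonyl oxide) to an alkyne.

What do you have on the left? The sulfine, `CC(C)/[CH:8]=[S+:3]/[O-:4]`, offers a chain of three atoms: C8, S3 and O4. C8 carries an isopropyl group and one hydrogen, and it has a double bond to S3. S3 bears a formal positive charge and O4 a formal negative charge, and O4 is bonded to S3 alone.

And the partner? The alkyne, `[CH:2]#[C:5]Cc1ccccn1`, ends in C2, which carries one hydrogen. The other alkyne carbon, C5, carries a methylene group, and that methylene links C5 to a pyridine ring, at the ring carbon next to the nitrogen. The ring therefore stands one carbon away from C5, and it is bonded to no reacting atom.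

Which atom meets which? Read the labels across the arrow. Two bonds form: C8-C5 and O4-C2. The carbon with the isopropyl group meets the alkyne carbon with the methylene group, and the oxygen meets the alkyne carbon with the hydrogen.

What becomes of the bonds already there? C8-S3 drops to a single bond. C5-C2 drops to a double bond. S3-O4 is drawn as a single bond on both sides. Does any bond break outright? None does.

The product, `CC(C)[C@H:8]1[S:3][O:4][CH:2]=[C:5]1Cc1ccccn1`, holds a new five-membered ring and carries no formal charges, and C8 is now a stereocentre as drawn. The isopropyl group and the pyridine ring are unchanged as drawn.

Counted from the separated molecules; in this class two molecules meet at the saddle point; all at B3LYP-D3(BJ)/def2-SVP in the gas phase, the geometries and harmonic frequencies too. The energy that vibrations keep at absolute zero, the zero-point energy, differs between starting point and saddle point: that difference is added. A correction of +1.5 kcal/mol leads from 9.8 kcal/mol in electronic energy to 11.3 kcal/mol with zero-point energy. 615 reactions of the class are counted: their median correction is +1.0 kcal/mol, and four of five run from +0.7 kcal/mol to +1.3 kcal/mol. Adding 1.0 kcal/mol to the electronic barrier of each of these reactions gave the one with zero-point energy to within 0.3 kcal/mol in at least four cases in five: the margin to keep. 9.8 kcal/mol plus 1.0 kcal/mol makes 10.8 kcal/mol; computed: 11.3 kcal/mol; the gap, 0.5 kcal/mol, lies outside the margin. The def2-SVP basis is too small for the bonds of oxidised sulfur. This step's electronic barrier is better taken from ωB97M-V/def2-TZVP, which on the same geometries gives 21.2 kcal/mol.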